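The forecaster thought at once of a formyl group wandering across an allyl frame. Let us put the structures up and follow that thought. The reactant is `C/[CH:3]=[CH:8]\[C:6](C)(C)[CH:7]=O`, the product `C[CH:3]([CH:7]=O)[CH:8]=[C:6](C)C`. C7 is the aldehyde carbon, and it sits on C6, which also bears two methyl groups. In the product C7 is bonded to C3. On the board this means that C6-C7 breaks and C7-C3 forms. Meanwhile C8-C3 drops to a single bond and C6-C8 rises to a double bond. The reacting atoms C3, C8, C6 and C7 close a ring of four atoms at the transition state.

Now the reasoning from the structures alone. The forecaster pictured C7 bridged between C3 and C6 in a cyclic arrangement. It reasoned that the carbonyl group could interact with the allyl fragment, and that this should make the migration cheaper than that of a plain alkyl group. Even so, the forecaster argued that cutting a carbon-carbon bond with only partial payback from the new one should be costly. The forecaster judged that thermal acyl shifts of this sort would ask for a high barrier. On geometry, the forecaster expected the migrating carbon to sit roughly midway between its partners. It reasoned that the step should release energy, so that the breaking bond should be the shorter of the two at the saddle point. The forecaster thought the bond orders would change nearly symmetrically, and it concluded that the transition state would be central.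

We turn to the calculation, and we begin with geometry. At the start we have a C6-C7 distance of 1.53 Å at the reactant end of the path. For the same bond the saddle point shows a C6-C7 distance of 2.09 Å at the transition state. On this breaking bond, the forecast of 2.12 Å for C6-C7 was 0.03 Å too long, which counts as a hit. The other contact of C7 comes next, and the optimised structure has a C7-C3 distance of 2.11 Å. The forecast of 2.30 Å for C7-C3 was 0.19 Å too long.

How far have the bonds come at that point? A word on definitions: the charges are IAO charges and the bond orders are of Wiberg's kind, in the IAO basis, at B3LYP-D3(BJ)/def2-SVP. We find C7-C3 with a bond order of 0.39 at the transition state and C6-C7 with a bond order of 0.38. The allyl part has C6-C8 with a bond order of 1.24 and C8-C3 with a bond order of 1.25. In the average, the two forming and breaking bonds have made 50% of their change in bond order on average. As to where that places the saddle point, the blind forecast that the transition state would be central holds: this is a central transition state.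

What remains is the height of the climb. Our convention: unless something else is named, an energy here is an electronic energy at ωB97M-V/def2-TZVP on geometries from B3LYP-D3(BJ)/def2-SVP in the gas phase, and a barrier is counted from the minimum at the reactant end of the path. The computed path has a barrier in electronic energy above the minimum at the reactant end of the path at ωB97M-V/def2-TZVP//B3LYP-D3(BJ)/def2-SVP in the gas phase that comes to 61.1 kcal/mol. Against that number, the blind forecast of 42.0 kcal/mol for the barrier in electronic energy above the minimum at the reactant end of the path at ωB97M-V/def2-TZVP//B3LYP-D3(BJ)/def2-SVP in the gas phase was 19.1 kcal/mol too low.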